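Look first at what hangs on the reacting atoms in `O=[S@:5]1[CH2:1][CH:8]=[CH:4][C@@H:9](C2CC2)[O:2]1>>O=[S:5]=[O:2].C1CC1/[CH:9]=[CH:4]\[CH:8]=[CH2:1]`. C9 carries the cyclopropyl group and is bonded to O2. C1 is a methylene end bonded to S5, and S5 bears a second oxygen. C8 and C4, doubly bonded to each other, complete the six-membered ring.

As drawn, from left to right, this step is a retro-hetero-Diels-Alder loss of sulfur dioxide from a sultine to a diene.

Which bonds have to change? C1-S5 breaks and C9-O2 breaks. C8-C4 drops to a single bond, while C1-C8 and C4-C9 each rise to a double bond. O2-S5 rises to a double bond as well.

What would you estimate from the structures alone? The forecaster reasoned that six electrons moved around the ring in one cycle. It reasoned that the carbon-oxygen bond and the carbon-sulfur bond were both weak. That weakness should keep the barrier under that of a carbocyclic retro cycloaddition. And the energy of the whole step? The forecaster argued that the new pi bonds and the very stable sulfur dioxide should largely repay the two lost bonds. The cis geometry of the diene should add a little to the cost. The step should then end uphill in electronic energy.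

Now put numbers on it. What follows is electronic energy at ωB97M-V/def2-TZVP on geometries from B3LYP-D3(BJ)/def2-SVP in the gas phase wherever nothing else is named, with each barrier counted from the reactant at its lowest located minimum. How high is the climb? The calculation finds a barrier in electronic energy above the reactant at its lowest located minimum at ωB97M-V/def2-TZVP//B3LYP-D3(BJ)/def2-SVP in the gas phase that comes to 28.1 kcal/mol. The blind forecast of 25.0 kcal/mol for the barrier in electronic energy above the reactant at its lowest located minimum at ωB97M-V/def2-TZVP//B3LYP-D3(BJ)/def2-SVP in the gas phase was 3.1 kcal/mol too low.

Does that figure stay put when you change the kind of energy? Zero-point energy is the vibrational energy that a molecule keeps even in its lowest state. With that term included, you reach a barrier in electronic energy with zero-point energy above the reactant at its lowest located minimum at ωB97M-V/def2-TZVP//B3LYP-D3(BJ)/def2-SVP in the gas phase that comes to 26.4 kcal/mol. Next along the way comes a barrier in enthalpy above the reactant at its lowest located minimum at ωB97M-V/def2-TZVP//B3LYP-D3(BJ)/def2-SVP in the gas phase that comes to 26.5 kcal/mol. The step to free energy brings a barrier in free energy (harmonic, 1 atm) above the reactant at its lowest located minimum at ωB97M-V/def2-TZVP//B3LYP-D3(BJ)/def2-SVP in the gas phase that comes to 26.4 kcal/mol. Treat the low modes differently, and you read a barrier in free energy (low modes after Grimme, 1 atm) above the reactant at its lowest located minimum at ωB97M-V/def2-TZVP//B3LYP-D3(BJ)/def2-SVP in the gas phase that comes to 26.3 kcal/mol. Change the standard state as well, and you arrive at a barrier in free energy (low modes after Grimme, 1 M) above the reactant at its lowest located minimum at ωB97M-V/def2-TZVP//B3LYP-D3(BJ)/def2-SVP in the gas phase that comes to 26.3 kcal/mol.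

From where else can you count? The minimum at the reactant end of the path is a starting point of its own, and from there the calculation has a barrier in electronic energy above the minimum at the reactant end of the path at ωB97M-V/def2-TZVP//B3LYP-D3(BJ)/def2-SVP in the gas phase that comes to 28.1 kcal/mol.

Where does the step lead? The path shows an 8.6 kcal/mol reaction energy in electronic energy between the minima at the two ends of the path at ωB97M-V/def2-TZVP//B3LYP-D3(BJ)/def2-SVP in the gas phase. The geometry calculation shows an 8.4 kcal/mol reaction energy in electronic energy between the minima at the two ends of the path at B3LYP-D3(BJ)/def2-SVP in the gas phase. The separated products give a 9.8 kcal/mol reaction energy in electronic energy between the separate, relaxed molecules of the two sides at ωB97M-V/def2-TZVP//B3LYP-D3(BJ)/def2-SVP in the gas phase. The blind forecast of 4.0 kcal/mol for the reaction energy in electronic energy between the separate, relaxed molecules of the two sides at ωB97M-V/def2-TZVP//B3LYP-D3(BJ)/def2-SVP in the gas phase was 5.8 kcal/mol too low.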